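Notes on this one, structures up front: `N#CC/[CH:6]=[CH:9]/[O:7][CH2:5][CH:3]=[CH2:8]>>N#CC[C@H:6]([CH2:8][CH:3]=[CH2:5])[CH:9]=[O:7]`. On the left, C6 carries a cyanomethyl group and a hydrogen, and it is double-bonded to C9. C9 carries a hydrogen and the ether oxygen O7, and the C6-C9 double bond is drawn trans, with the cyanomethyl group and O7 on opposite sides. O7 links on to C5, a methylene carbon, and C5 is bonded to C3, the inner carbon of a terminal alkene whose end is the methylene carbon C8. So the reactant is an allyl vinyl ether with a cyanomethyl group on the vinyl carbon that bears no oxygen. The cyano group and the methylene carbon that joins it to C6 come through unchanged.

On the right, C9 is an aldehyde carbon, double-bonded to O7. C6 is now a stereocentre with four different groups: the hydrogen, the cyanomethyl group, the formyl carbon C9 and the methylene carbon C8. C8 is bonded to C3, and C3 is double-bonded to C5, now the terminal carbon of the alkene.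

Walk along the reactant chain: C6, C9, O7, C5, C3, C8. Its two ends are C6 and C8, and these are the atoms bonded to each other in the product. One carbon-carbon bond is new and one carbon-oxygen bond is lost. Both sides have two double bonds, each moved one position along the chain. The allyl unit was held to oxygen through C5 and is held to carbon through C8. The atoms on both sides are the same, so this is an isomerisation, with no partner and no leaving group. At the saddle point the reacting atoms form a ring of six atoms, a boat.

No structure was relaxed in a solvent: each number there rests on single points at the gas-phase geometries and is set against the gas phase; energies are electronic, at B3LYP-D3(BJ)/def2-SVP, the barrier counted from the minimum at the reactant end of the path; 0.5 kcal/mol or less counts as about the same. The calculation gives this step a barrier of 29.9 kcal/mol in the gas phase. Acetonitrile lowers the barrier by 0.7 kcal/mol in the conductor-like model and lowers it by 0.4 kcal/mol in SMD: the second counts as about the same as in the gas phase. Toluene lowers the barrier by 0.3 kcal/mol in the conductor-like model and lowers it by 0.3 kcal/mol in SMD: both count as about the same as in the gas phase. Acetonitrile and toluene leave the barrier about where the other does, 0.4 kcal/mol apart, both in the conductor-like model. Charges are IAO charges. The labelled atoms as drawn are the vinyl carbons C6 and C9, the ether oxygen O7 and the allyl carbons C5, C3 and C8: C6-C8 forms, O7-C5 breaks, C9-O7 rises to a double bond, C5-C3 rises to a double bond, C6-C9 drops to a single bond and C3-C8 drops to a single bond. Signs aside, the labelled atoms bear 0.18 e more charge at the transition state than at the reactant end of the path. Of every 100 steps computed alike whose labelled atoms bear over 0.10 e more charge, signs aside, at the transition state, acetonitrile in the conductor-like model lowers the barrier in 64, leaves it about the same in 20 and raises it in 16: this step is one of the 64 with the lower barrier; in SMD acetonitrile leaves this step's barrier about the same.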